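How high is the barrier of the step `CC[CH:6]=[N+:2]=[N-:7].COC[C:5]#[C:9]C>>CC[C@H:6]1[N:2]=[N:7][C:5](COC)=[C:9]1C`, and how far does that number differ from one level of theory to another?

The ring in which the bonds change holds five reacting atoms at the saddle point: C6, N2, N7, C5 and C9. The structures show what each atom brings. C6 carries an ethyl group and one hydrogen, and a double bond joins it to N2, which is in turn joined to the end nitrogen N7. C5 carries the methoxymethyl group, C9 carries the methyl group, and a triple bond joins these two carbons. In the product, C6 is bonded to C9 and N7 is bonded to C5, so a ring of five atoms closes. Two bonds form, C6-C9 and N7-C5. C6-N2 drops to a single bond, and C9-C5 drops to a double bond. The carbon with the ethyl group thus stands beside the carbon with the methyl group, and the methoxymethyl group stands on the ring carbon bonded to nitrogen.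

The step drawn here, read from left to right, is a 1,3-dipolar cycloaddition of a diazo compound to an alkyne.

The saddle point and the minima on both sides were optimised at B3LYP-D3(BJ)/def2-SVP, and every other level named below is a single point on those structures. Two questions are open. How high does the saddle point stand above the separated molecules, and what energy lies between the two sides of the step?

Unless something else is named, barriers are counted from the separated molecules and given in electronic energy, in the gas phase, at B3LYP-D3(BJ)/def2-SVP.

The calculation finds an 11.7 kcal/mol barrier in electronic energy above the separated molecules at B3LYP-D3(BJ)/def2-SVP in the gas phase. For the whole step it has a reaction energy that comes to -57.3 kcal/mol in electronic energy between the separate, relaxed molecules of the two sides at B3LYP-D3(BJ)/def2-SVP in the gas phase.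

What happens to these numbers when the basis set alone changes and the functional stays? The saddle point now carries a 14.0 kcal/mol barrier in electronic energy above the separated molecules at B3LYP-D3(BJ)/def2-TZVP//B3LYP-D3(BJ)/def2-SVP in the gas phase. From B3LYP-D3(BJ)/def2-SVP to B3LYP-D3(BJ)/def2-TZVP//B3LYP-D3(BJ)/def2-SVP the barrier, counted from the separated molecules, rises by 2.3 kcal/mol; both barriers are in electronic energy in the gas phase. Between the two sides of the step stands a reaction energy that comes to -51.0 kcal/mol in electronic energy between the separate, relaxed molecules of the two sides at B3LYP-D3(BJ)/def2-TZVP//B3LYP-D3(BJ)/def2-SVP in the gas phase.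

What does another functional give on that same basis set? A single point on the same structures gives a 16.7 kcal/mol barrier in electronic energy above the separated molecules at M06-2X/def2-TZVP//B3LYP-D3(BJ)/def2-SVP in the gas phase. From B3LYP-D3(BJ)/def2-SVP to M06-2X/def2-TZVP//B3LYP-D3(BJ)/def2-SVP the barrier, counted from the separated molecules, rises by 5.0 kcal/mol; both barriers are in electronic energy in the gas phase. For the whole step there is a reaction energy that comes to -53.8 kcal/mol in electronic energy between the separate, relaxed molecules of the two sides at M06-2X/def2-TZVP//B3LYP-D3(BJ)/def2-SVP in the gas phase.

One more functional remains, again on that basis set. Here the saddle point carries a 17.1 kcal/mol barrier in electronic energy above the separated molecules at ωB97X-D/def2-TZVP//B3LYP-D3(BJ)/def2-SVP in the gas phase. From B3LYP-D3(BJ)/def2-SVP to ωB97X-D/def2-TZVP//B3LYP-D3(BJ)/def2-SVP the barrier, counted from the separated molecules, rises by 5.4 kcal/mol; both barriers are in electronic energy in the gas phase. Between the two sides of the step stands a reaction energy that comes to -57.7 kcal/mol in electronic energy between the separate, relaxed molecules of the two sides at ωB97X-D/def2-TZVP//B3LYP-D3(BJ)/def2-SVP in the gas phase.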